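The bonds to be made and broken can be read from the labels of the reaction `FC(F)(F)[C:5]([CH:1]=[CH2:3])=[O:6].C/[CH:9]=[CH:4]\c1ccco1>>C[C@@H:9]1[CH2:3][CH:1]=[C:5](C(F)(F)F)[O:6][C@@H:4]1c1ccco1`. C3-C9 forms, and O6-C4 forms. C3-C1 drops to a single bond, C5-O6 drops to a single bond, C9-C4 drops to a single bond, and C1-C5 rises to a double bond. No pair of atoms loses its connection entirely. In `[CH2:3]=[CH:1][C:5](=[O:6])C(F)(F)F`, the four atoms C3, C1, C5 and O6 form the heterodiene, and C5 carries the trifluoromethyl group. In `C/[CH:9]=[CH:4]\c1ccco1`, C9 carries a methyl group and C4 carries a furan ring, and these two groups stand cis across the double bond. The ends of the heterodiene, C3 and O6, bond to C9 and C4, and the drawn product contains a six-membered ring of C3, C1, C5, O6, C4 and C9.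

As drawn, from left to right, this step is a hetero-Diels-Alder reaction of a heterodiene with an alkene.

The saddle point of this step and the minima on both sides were optimised at B3LYP-D3(BJ)/def2-SVP. Every other level here is a single-point calculation on those geometries. At the saddle point the reacting atoms form a ring of six atoms, and with methyl as the reference group the arrangement is endo. How high is the barrier on these structures? In which direction, and by how much, does the number shift with a change of basis set, and with a change of functional?

Here the level is B3LYP-D3(BJ)/def2-SVP in the gas phase, energies are told in electronic energy and a barrier is measured from the separated molecules, save where something else is named. The change of basis set comes first: with B3LYP-D3(BJ)/def2-SVP as the reference, B3LYP-D3(BJ)/def2-TZVP//B3LYP-D3(BJ)/def2-SVP gives a barrier, counted from the separated molecules, that is 4.3 kcal/mol higher, in electronic energy in the gas phase. The change of functional, with the basis set of the reference kept, comes next: with B3LYP-D3(BJ)/def2-SVP as the reference, PBE0-D3(BJ)/def2-SVP//B3LYP-D3(BJ)/def2-SVP gives a barrier, counted from the separated molecules, that is 1.3 kcal/mol lower, in electronic energy in the gas phase. The barriers themselves stand in the same sequence, opening with the reference. Level after level on the same structures (the saddle point and the minima on both sides, from B3LYP-D3(BJ)/def2-SVP), the barrier in electronic energy above the separated molecules in the gas phase reads 10.4 kcal/mol at B3LYP-D3(BJ)/def2-SVP, 14.7 kcal/mol at B3LYP-D3(BJ)/def2-TZVP and 9.1 kcal/mol at PBE0-D3(BJ)/def2-SVP.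

What separates the two ends of the step, the separate reactants and the product with its new ring? The calculation opens with a reaction energy that comes to -30.9 kcal/mol in electronic energy between the separate, relaxed molecules of the two sides at B3LYP-D3(BJ)/def2-SVP in the gas phase. With the basis set changed, the same structures give a reaction energy that comes to -23.0 kcal/mol in electronic energy between the separate, relaxed molecules of the two sides at B3LYP-D3(BJ)/def2-TZVP//B3LYP-D3(BJ)/def2-SVP in the gas phase. With the functional changed, they give a reaction energy that comes to -39.7 kcal/mol in electronic energy between the separate, relaxed molecules of the two sides at PBE0-D3(BJ)/def2-SVP//B3LYP-D3(BJ)/def2-SVP in the gas phase. Outside that comparison, ωB97M-V/def2-TZVP, which benchmarks usually find more accurate, gives this step a barrier of 19.2 kcal/mol and a reaction energy of -32.3 kcal/mol on the same geometries.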